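The bonds to be made and broken are read from the reaction as drawn, `COC(=O)[C:10]1=[CH:5][CH:4]=[CH:6][CH2:2][S:3](=O)(=O)[CH2:7]1>>COC(=O)[C:10](/[CH:5]=[CH:4]\[CH:6]=[CH2:2])=[CH2:7].O=[S:3]=O`: C2-S3 and C7-S3 break, and no new bond joins a pair of atoms that were apart. The step drawn here, read from left to right, is a cheletropic loss of sulfur dioxide from a 2,7-dihydrothiepine 1,1-dioxide to a hexa-1,3,5-triene whose middle double bond is cis along the chain. On the left stands one molecule, a seven-membered ring whose atoms run C10, C5, C4, C6, C2, S3, C7 and back to C10. S3 is the one ring atom that is not carbon, and it carries two oxygens, each by a double bond. Its two ring neighbours, C2 and C7, are methylene carbons. C10 carries the methyl ester group and no hydrogen, and C5, C4 and C6 carry one hydrogen each. On the right stand two molecules. One is the open chain `[CH2:2]=[CH:6]/[CH:4]=[CH:5]\[C:10](=[CH2:7])C(=O)OC`, running C7, C10, C5, C4, C6, C2, with methylene ends at C7 and C2 and the methyl ester group on C10. The other is `O=[S:3]=O`, in which S3 is bonded to its two oxygens and to no carbon. Along the carbon chain, C2-C6 rises to a double bond, C4-C5 rises to a double bond and C10-C7 rises to a double bond, while C6-C4 drops to a single bond and C5-C10 drops to a single bond. Both levels are run on one set of geometries, from B3LYP-D3(BJ)/def2-SVP; by reaction energy is meant the difference between the separate, relaxed molecules of the two sides; the comparison is of electronic energies in the gas phase. For this step the calculation gives a reaction energy of 18.1 kcal/mol at B3LYP-D3(BJ)/def2-SVP and of 21.2 kcal/mol at B3LYP-D3(BJ)/def2-TZVP, a shift of +3.1 kcal/mol. For this class (137 counted steps), the median shift is +3.2 kcal/mol and eight of ten fall between +1.7 kcal/mol and +3.9 kcal/mol; this step is among those counted and lies inside that span. For a further step of this class, the class's rule gives that step's reaction energy at B3LYP-D3(BJ)/def2-TZVP as the one at B3LYP-D3(BJ)/def2-SVP plus 3.2 kcal/mol, give or take 1.5 kcal/mol (how far that span reaches from its median); that margin is on the change of level alone. On this step: 18.1 kcal/mol plus 3.2 kcal/mol gives 21.3 kcal/mol; at B3LYP-D3(BJ)/def2-TZVP the calculation gives 21.2 kcal/mol, 0.1 kcal/mol away, inside the margin.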